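Which bonds have to be made and which broken in `Br[C:3]([CH:1]=[CH2:6])=[CH2:2].O=C/[CH:7]=[CH:9]/c1ccco1>>O=C[C@H:7]1[CH2:6][CH:1]=[C:3](Br)[CH2:2][C@@H:9]1c1ccco1`? Two bonds form, C6-C7 and C2-C9. No bond breaks outright in the drawing. C1-C3 rises to a double bond, while C6-C1, C3-C2 and C7-C9 each drop to a single bond. The bromine stays on C3, the furan ring stays on C9 and the formyl group stays on C7.

The step drawn here, read from left to right, is a Diels-Alder reaction.

A sceptic asks next what any barrier for this step is a barrier of. The saddle point and the minima on both sides were optimised at B3LYP-D3(BJ)/def2-SVP, and every other level is a single point on those geometries. In the calculation the saddle point is exo, with the formyl group s-cis to the reacting C7-C9 double bond, and there the reacting atoms form a ring of six atoms.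

What is still open? How high is the barrier on these geometries, what does each of the other levels give for the same saddle point, and how far does each stand from the geometry's own level? The terms of the count have to be fixed at the outset. The setting, unless another is named: electronic energy, B3LYP-D3(BJ)/def2-SVP, the gas phase; a barrier is measured from the separated molecules.

The reference for all that comes next is a barrier of 12.2 kcal/mol in electronic energy above the separated molecules at B3LYP-D3(BJ)/def2-SVP in the gas phase. What remains once the dispersion term is taken away? The same saddle point then carries a barrier of 24.9 kcal/mol in electronic energy above the separated molecules at B3LYP/def2-SVP//B3LYP-D3(BJ)/def2-SVP in the gas phase. What does another name on the same geometries give? The calculation yields a barrier of 10.1 kcal/mol in electronic energy above the separated molecules at PBE0-D3(BJ)/def2-SVP//B3LYP-D3(BJ)/def2-SVP in the gas phase. The remaining level brings a barrier of 20.1 kcal/mol in electronic energy above the separated molecules at ωB97X-D/def2-TZVP//B3LYP-D3(BJ)/def2-SVP in the gas phase.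

The other end of the step deserves the same questioning: what separates the two sides of the reaction? The geometry's own level gives a -38.5 kcal/mol reaction energy in electronic energy between the separate, relaxed molecules of the two sides at B3LYP-D3(BJ)/def2-SVP in the gas phase. With the dispersion term taken away, the figure is a -27.7 kcal/mol reaction energy in electronic energy between the separate, relaxed molecules of the two sides at B3LYP/def2-SVP//B3LYP-D3(BJ)/def2-SVP in the gas phase. The next single point carries a -49.1 kcal/mol reaction energy in electronic energy between the separate, relaxed molecules of the two sides at PBE0-D3(BJ)/def2-SVP//B3LYP-D3(BJ)/def2-SVP in the gas phase. The remaining level brings a -40.7 kcal/mol reaction energy in electronic energy between the separate, relaxed molecules of the two sides at ωB97X-D/def2-TZVP//B3LYP-D3(BJ)/def2-SVP in the gas phase.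

Only now can the distances between the barriers be asked for, one level at a time. What does the dispersion term do? At B3LYP-D3(BJ)/def2-SVP, in electronic energy, the D3(BJ) dispersion term lowers the barrier, counted from the separated molecules, by 12.7 kcal/mol. And the next level? In electronic energy in the gas phase, the change from B3LYP-D3(BJ)/def2-SVP to PBE0-D3(BJ)/def2-SVP//B3LYP-D3(BJ)/def2-SVP lowers the barrier, counted from the separated molecules, by 2.1 kcal/mol. That leaves one question, on the remaining level. In electronic energy in the gas phase, the change from B3LYP-D3(BJ)/def2-SVP to ωB97X-D/def2-TZVP//B3LYP-D3(BJ)/def2-SVP raises the barrier, counted from the separated molecules, by 7.9 kcal/mol.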